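`C[C:5]1(C)[CH:1]=[CH:6][C:3](c2ccc(Cl)cc2)=[CH:2][S:4]1`

S4-C5 is the one bond that has to break in `C[C:5]1(C)[CH:1]=[CH:6][C:3](c2ccc(Cl)cc2)=[CH:2][S:4]1>>C[C:5](C)=[CH:1]/[CH:6]=[C:3](/c1ccc(Cl)cc1)[CH:2]=[S:4]`, and no bond between separate atoms has to form. The reactant is a six-membered ring of S4, C5, C1, C6, C3 and C2; C5 carries two methyl groups and C3 carries the chlorophenyl group. As drawn, S4-C2, C5-C1 and C6-C3 each rise to a double bond, while C1-C6 and C3-C2 each drop to a single bond. The step drawn here, read from left to right, is a six-electron ring opening of a 2H-thiopyran, in which the bond from sulfur to the saturated ring carbon breaks, to an open-chain thiocarbonyl compound with a cis middle double bond.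

How high does the saddle point stand above the reactant, how far does the product lie from it, and how far do these two numbers differ from level to level? The saddle point and the minima on both sides were optimised at B3LYP-D3(BJ)/def2-SVP, and each further level below is a single point on those structures. The setting, unless another is named: electronic energy, B3LYP-D3(BJ)/def2-SVP, the gas phase; a barrier is measured from the reactant at its lowest located minimum. The calculation gives a 23.8 kcal/mol barrier at B3LYP-D3(BJ)/def2-SVP in the gas phase, in electronic energy, above the reactant at its lowest located minimum. Reactant and product are separated by a 13.3 kcal/mol reaction energy at B3LYP-D3(BJ)/def2-SVP in the gas phase, in electronic energy, between the reactant and the product, each at its lowest located minimum.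

The first level to take up is B3LYP/def2-SVP, which keeps the basis set and has the dispersion term removed. The step then has a 23.7 kcal/mol barrier at B3LYP/def2-SVP//B3LYP-D3(BJ)/def2-SVP in the gas phase, in electronic energy, above the reactant at its lowest located minimum. Beside it stands a 9.8 kcal/mol reaction energy at B3LYP/def2-SVP//B3LYP-D3(BJ)/def2-SVP in the gas phase, in electronic energy, between the reactant and the product, each at its lowest located minimum. At B3LYP-D3(BJ)/def2-SVP, in electronic energy, the D3(BJ) dispersion term moves the barrier, counted from the reactant at its lowest located minimum, by 0.1 kcal/mol, which counts as about the same.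

Next the basis set changes, with B3LYP-D3(BJ)/def2-TZVP. This single point yields a 24.1 kcal/mol barrier at B3LYP-D3(BJ)/def2-TZVP//B3LYP-D3(BJ)/def2-SVP in the gas phase, in electronic energy, above the reactant at its lowest located minimum. For the two minima it yields a 12.7 kcal/mol reaction energy at B3LYP-D3(BJ)/def2-TZVP//B3LYP-D3(BJ)/def2-SVP in the gas phase, in electronic energy, between the reactant and the product, each at its lowest located minimum. Going from B3LYP-D3(BJ)/def2-SVP to B3LYP-D3(BJ)/def2-TZVP//B3LYP-D3(BJ)/def2-SVP, in electronic energy in the gas phase, moves the barrier, counted from the reactant at its lowest located minimum, by 0.3 kcal/mol, which counts as about the same.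

Another functional and another basis set enter with M06-2X/6-311+G(d,p). The step now carries a 29.6 kcal/mol barrier at M06-2X/6-311+G(d,p)//B3LYP-D3(BJ)/def2-SVP in the gas phase, in electronic energy, above the reactant at its lowest located minimum. Its two ends are separated by a 17.6 kcal/mol reaction energy at M06-2X/6-311+G(d,p)//B3LYP-D3(BJ)/def2-SVP in the gas phase, in electronic energy, between the reactant and the product, each at its lowest located minimum. Going from B3LYP-D3(BJ)/def2-SVP to M06-2X/6-311+G(d,p)//B3LYP-D3(BJ)/def2-SVP, in electronic energy in the gas phase, raises the barrier, counted from the reactant at its lowest located minimum, by 5.8 kcal/mol.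

What does PBE0-D3(BJ)/def2-TZVP give for the two quantities? For the saddle point there is a 28.9 kcal/mol barrier at PBE0-D3(BJ)/def2-TZVP//B3LYP-D3(BJ)/def2-SVP in the gas phase, in electronic energy, above the reactant at its lowest located minimum. For the product there is an 18.1 kcal/mol reaction energy at PBE0-D3(BJ)/def2-TZVP//B3LYP-D3(BJ)/def2-SVP in the gas phase, in electronic energy, between the reactant and the product, each at its lowest located minimum. Going from B3LYP-D3(BJ)/def2-SVP to PBE0-D3(BJ)/def2-TZVP//B3LYP-D3(BJ)/def2-SVP, in electronic energy in the gas phase, raises the barrier, counted from the reactant at its lowest located minimum, by 5.1 kcal/mol.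

The remaining level is ωB97X-D/6-311+G(d,p). Its single point brings a 29.3 kcal/mol barrier at ωB97X-D/6-311+G(d,p)//B3LYP-D3(BJ)/def2-SVP in the gas phase, in electronic energy, above the reactant at its lowest located minimum. The product side comes with a 16.6 kcal/mol reaction energy at ωB97X-D/6-311+G(d,p)//B3LYP-D3(BJ)/def2-SVP in the gas phase, in electronic energy, between the reactant and the product, each at its lowest located minimum. Going from B3LYP-D3(BJ)/def2-SVP to ωB97X-D/6-311+G(d,p)//B3LYP-D3(BJ)/def2-SVP, in electronic energy in the gas phase, raises the barrier, counted from the reactant at its lowest located minimum, by 5.5 kcal/mol.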